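We begin with the groups on the reacting atoms, and the whole drawing goes on the board: `Cl[C:1](/[CH:6]=[CH:7]/COC[CH:8]=[CH2:4])=[CH2:5]>>Cl[C:1]1=[CH:6][C@@H:7]2COC[C@H:8]2[CH2:4][CH2:5]1`. Chlorine sits on C1, and C1 also carries the methylene end C5. C1 is joined to C6, and C6 is double-bonded to C7. C7 carries an arm that runs through a methylene, an ether oxygen and a second methylene to C8, and C8 is double-bonded to the terminal carbon C4.

On the right, C7-C8 forms and C5-C4 forms. C6-C1 rises to a double bond, while C7-C6 drops to a single bond, C1-C5 drops to a single bond and C8-C4 drops to a single bond. The product has a six-membered carbon ring fused to a five-membered ring that holds the ether oxygen.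

The step drawn here, read from left to right, is an intramolecular Diels-Alder reaction.

The forecaster reasoned that neither partner would give a strong electronic push. It judged that the chlorine would be a mild perturbation. From the structures one would then expect the barrier to be governed by the cost of bringing the diene into its reactive arrangement and of bending the tether until both ends can reach. The forecaster reasoned that trading two pi bonds for two sigma bonds should run clearly downhill, and it thought that the fused rings and the lost diene conjugation would give part of that back.

Now we need a yardstick: here the level is ωB97M-V/def2-TZVP//B3LYP-D3(BJ)/def2-SVP in the gas phase, energies are told in electronic energy and a barrier is measured from the reactant at its lowest located minimum, save where something else is named. The saddle point has a trans ring fusion, and the calculation places it at a barrier of 27.5 kcal/mol at ωB97M-V/def2-TZVP//B3LYP-D3(BJ)/def2-SVP in the gas phase, in electronic energy, above the reactant at its lowest located minimum. For the height of this saddle point, the blind forecast of 27.0 kcal/mol for the barrier in electronic energy above the reactant at its lowest located minimum at ωB97M-V/def2-TZVP//B3LYP-D3(BJ)/def2-SVP in the gas phase turned out 0.5 kcal/mol too low, which counts as a hit.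

Let us walk through the kinds of energy. With zero-point energy we stand at a barrier of 28.2 kcal/mol at ωB97M-V/def2-TZVP//B3LYP-D3(BJ)/def2-SVP in the gas phase, in electronic energy with zero-point energy, above the reactant at its lowest located minimum. Enthalpy brings us to a barrier of 27.1 kcal/mol at ωB97M-V/def2-TZVP//B3LYP-D3(BJ)/def2-SVP in the gas phase, in enthalpy, above the reactant at its lowest located minimum. Free energy comes next, with a barrier of 30.7 kcal/mol at ωB97M-V/def2-TZVP//B3LYP-D3(BJ)/def2-SVP in the gas phase, in free energy (harmonic, 1 atm), above the reactant at its lowest located minimum. Treating the low modes after Grimme, we write down a barrier of 29.9 kcal/mol at ωB97M-V/def2-TZVP//B3LYP-D3(BJ)/def2-SVP in the gas phase, in free energy (low modes after Grimme, 1 atm), above the reactant at its lowest located minimum.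

The standard state of a free energy says at which pressure or concentration each species is counted, a fixed pressure for a gas and a fixed concentration for a dissolved species. On the molar footing the harmonic treatment has a barrier of 30.7 kcal/mol at ωB97M-V/def2-TZVP//B3LYP-D3(BJ)/def2-SVP in the gas phase, in free energy (harmonic, 1 M), above the reactant at its lowest located minimum. The Grimme treatment on that footing stands at a barrier of 29.9 kcal/mol at ωB97M-V/def2-TZVP//B3LYP-D3(BJ)/def2-SVP in the gas phase, in free energy (low modes after Grimme, 1 M), above the reactant at its lowest located minimum.

Where do we start the count? The minimum at the reactant end of the path is a starting point of its own, and from there the calculation has a barrier of 22.8 kcal/mol at ωB97M-V/def2-TZVP//B3LYP-D3(BJ)/def2-SVP in the gas phase, in electronic energy, above the minimum at the reactant end of the path.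

Now to where the step leads. The step shows a reaction energy of -37.4 kcal/mol at ωB97M-V/def2-TZVP//B3LYP-D3(BJ)/def2-SVP in the gas phase, in electronic energy, between the reactant and the product, each at its lowest located minimum. The path shows a reaction energy of -42.0 kcal/mol at ωB97M-V/def2-TZVP//B3LYP-D3(BJ)/def2-SVP in the gas phase, in electronic energy, between the minima at the two ends of the path. The geometry level shows a reaction energy of -39.5 kcal/mol at B3LYP-D3(BJ)/def2-SVP in the gas phase, in electronic energy, between the minima at the two ends of the path. The blind forecast of -36.0 kcal/mol for the reaction energy in electronic energy between the reactant and the product, each at its lowest located minimum at ωB97M-V/def2-TZVP//B3LYP-D3(BJ)/def2-SVP in the gas phase turned out 1.4 kcal/mol too high, which counts as a hit.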